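`C1CC1[N+:5](=[CH2:1])[O-:9].O=[N+]([O-])/[CH:3]=[CH:2]/C(F)(F)F`

The bonds we have to make are C1-C3 and O9-C2, and we write them on the board inside the whole reaction: `C1CC1[N+:5](=[CH2:1])[O-:9].O=[N+]([O-])/[CH:3]=[CH:2]/C(F)(F)F>>O=[N+]([O-])[C@H:3]1[CH2:1][N:5](C2CC2)[O:9][C@@H:2]1C(F)(F)F`. Let us read the left side slowly. In `C1CC1[N+:5](=[CH2:1])[O-:9]` the nitrogen N5 carries a formal positive charge, and three things hang on it: the methylene end C1 through a double bond, the oxygen O9 with its formal negative charge, and a cyclopropyl ring. Its partner is `O=[N+]([O-])/[CH:3]=[CH:2]/C(F)(F)F`, where C3 bears the nitro group, C2 bears the trifluoromethyl group, and a double bond joins the two carbons. The step drawn here, read from left to right, is a 1,3-dipolar cycloaddition of a nitrone to an alkene. Nothing is drawn as breaking outright, yet the drawing asks for two changes beyond the new bonds: C1-N5 drops to a single bond, and C3-C2 drops to a single bond. Reading around the drawn product, we walk from C3 to C1, on to N5, then O9, then C2, and back to C3, so a ring of five atoms closes. The nitro group stays on C3, the trifluoromethyl group on C2, the cyclopropyl ring on N5. The path we trace is the endo one, with the nitro group as the reference group.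

Now we need conventions for what comes next. Unless something else is named, an energy here is an electronic energy at B3LYP-D3(BJ)/def2-SVP in the gas phase and a barrier is counted from the complex of the two partners. The bond orders are of Wiberg's kind, in the IAO basis. The path runs in one stage, and we follow it from the reactant end toward the product end.

The atoms to look at are C1 and C3, then O9 and C2. In the calculation, once 3% of the stretch of the path in which the bonds change lies behind, the electronic energy at B3LYP-D3(BJ)/def2-SVP in the gas phase has come to 1.6 kcal/mol above the complex of the two partners; C1-C3 measures 2.70 Å (bond order 0.08), O9-C2 measures 2.33 Å (0.13).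

Where on this stretch does the transition state lie? The transition state comes at 51% of the stretch of the path in which the bonds change. How high does it stand? The calculation finds a barrier of 8.5 kcal/mol at B3LYP-D3(BJ)/def2-SVP in the gas phase, in electronic energy, above the complex of the two partners. Beside it stands a barrier of 10.2 kcal/mol at ωB97M-V/def2-TZVP//B3LYP-D3(BJ)/def2-SVP in the gas phase, in electronic energy, above the complex of the two partners.

Do C1-C3 and O9-C2 change together, or one after the other? Along the path O9-C2 and C1-C3 change together. And at the transition state itself, which of the two new bonds has come further? At the transition state, O9-C2 and C1-C3 are about equally far along. Where on the stretch does each of them reach the midpoint of its change? C1-C3 is half changed at 59% of the stretch of the path in which the bonds change, and O9-C2 is half changed at 57% of that stretch.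

We return to C1, C3, O9 and C2 on the product side of the saddle point. Here, once 97% of the stretch of the path in which the bonds change lies behind, the electronic energy at B3LYP-D3(BJ)/def2-SVP in the gas phase has come to 14.0 kcal/mol below the complex of the two partners; C1-C3 measures 1.61 Å (bond order 0.91), O9-C2 measures 1.53 Å (0.89). The point at 97% of that stretch is not the path's end: its energy stands 7.9 kcal/mol above the minimum at the product end of the path. For the step as a whole we have a -21.9 kcal/mol reaction energy at B3LYP-D3(BJ)/def2-SVP in the gas phase, in electronic energy, between the minima at the two ends of the path.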